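Read the groups on the reacting atoms straight off the drawing: `C[C:7](=O)[N:1](C)/[CH:2]=[N:3]/c1cccc(C#N)c1>>C[C:7](=O)[N:3](c1cccc(C#N)c1)/[CH:2]=[N:1]/C`.

The step drawn here, read from left to right, is a 1,3-shift of an acyl group between the two nitrogens of an amidine.

What sits on N1 in the reactant? Three things: a methyl group, the carbonyl carbon C7 of an acetyl group, and C2. N1 has no hydrogen, and it is joined to C2 by a single bond. C2 carries one hydrogen and stands between the two nitrogens, with a double bond to N3. And N3? It has two neighbours, C2 and a phenyl ring with a cyano group meta to N3. So the two nitrogens differ as drawn: one bears a methyl group, the other the cyanophenyl ring, and only N1 carries the acetyl group. C7 bears the carbonyl oxygen and a methyl group, and neither of those takes part in any change.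

Which bonds change? Four of them, all among C7, N1, C2 and N3. C7-N1 breaks and C7-N3 forms, so the acetyl group changes its nitrogen. N1-C2 rises to a double bond, and C2-N3 drops to a single bond. The cyano group, the phenyl ring and the methyl group on N1 stay as drawn. What is new in the product, `C/[N:1]=[CH:2]/[N:3]([C:7](C)=O)c1cccc(C#N)c1`? N3 now bears the acetyl group beside its phenyl ring and C2, while N1 bears its methyl group and the double bond to C2.

Electronic energies in the gas phase, barriers from the reactant at its lowest located minimum; both levels on geometries from B3LYP-D3(BJ)/def2-SVP.

From B3LYP-D3(BJ)/def2-SVP to ωB97M-V/def2-TZVP this step's barrier goes from 39.1 kcal/mol to 40.6 kcal/mol: by +1.5 kcal/mol.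

That move has a median of +1.4 kcal/mol in its class (49 steps computed alike) and runs from +0.8 kcal/mol to +2.0 kcal/mol in eight of ten: this step lies inside that span.

In eight of ten or more of these steps the class's median, added to the barrier at B3LYP-D3(BJ)/def2-SVP, gave the barrier at ωB97M-V/def2-TZVP to within 0.6 kcal/mol: on a next step of the class computed alike allow for that much.

For this step too the sum came within the allowance: 40.5 kcal/mol, 0.1 kcal/mol from its barrier at ωB97M-V/def2-TZVP; without the median added the miss is 1.5 kcal/mol; this step is itself among the 49 steps counted.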